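I begin with the drawing. `[Pd+:2](<-[OH:8][B-:3](O)([OH:6])[c:4]1ccc(cc1)F)(<-[P:1](C(C)C)(C(C)C)C(C)C)[c:5]1n(c2c(c1C(=O)N)cncn2)O[C@H]1O[C@@H](CO)[C@H]([C@@H]1O)[OH:7]>>[Pd:2](<-[P:1](C(C)C)(C(C)C)C(C)C)(<-[OH:8][B:3](O)[OH:6])([c:4]1ccc(cc1)F)[c:5]1n(c2c(cncn2)c1C(=O)N)O[C@@H]1[C@@H](O)[C@@H]([C@H](CO)O1)[OH:7]` I walk in from the sugar, a five-membered ring with one ring oxygen and a hydroxymethyl arm. One of its hydroxyl groups carries H7. An oxygen links the sugar to the ring nitrogen of a fused pyrrole and pyrimidine. A carboxamide sits on the pyrrole carbon beside C5, and C5 is bonded to Pd2. The energies and structures are those of a neural network potential named OrbMol v2. The phosphine is triisopropylphosphine, bound through P1. The remaining donor on Pd2 is O8, a hydroxyl oxygen on B3. B3 also carries O6, another hydroxyl group and the fluorophenyl ring through C4. At the start C4 is bound to B3 and already reaches the fourth site on Pd2. The change drawn is a transmetalation from boron to palladium. Which group moves, and where does it go? C4 leaves B3 for Pd2. How far along is that transfer at each point? Pd2-C4 is 2.33 Å at the outset, 2.13 Å at the top and 2.05 Å at the finish. C4-B3 is 1.65 Å at the outset and 2.01 Å at the top. What happens at boron as it lets go? The sum of the three oxygen-boron-oxygen angles at B3 moves from 329° through 344° at the top to 360°. Does O8 stay on the metal? At the outset Pd2-O8 is 2.10 Å, at the top 2.14 Å. Does the phosphine feel the incoming carbon? At the outset Pd2-P1 is 2.28 Å, at the top 2.34 Å, at the finish 2.40 Å. How do the donors on Pd2 arrange themselves? At the top the four atoms on Pd2 pair off, C4 across from P1 and O8 across from C5. The potential was trained to match ωB97M-V in def2-TZVPD. Does the sugar keep its contact with the boron group? The contact H7···O6 is 2.0 Å at the outset, 2.2 Å at the top and 6.1 Å at the finish. Now I turn to the energies. Gas-phase electronic energy is meant, measured from the starting form. I read off a 10.8 kcal/mol barrier. The barrier is that of a single initial conformer. The step ends 5.2 kcal/mol below its start. I also note a return barrier of 16.0 kcal/mol. The earlier and later steps of the cycle were not calculated.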